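I start with the drawing: `N#CC[N:4]=[N+:9]=[N-:6].C=CC(=O)[CH:1]=[CH2:5]>>C=CC(=O)[C@@H:1]1[N:6]=[N:9][N:4](CC#N)[CH2:5]1`. N4 carries the cyanomethyl group. N9 stands in the middle of the azide chain, and N6 is its bare end. On the other partner, C1 carries the carbonyl group, and a second vinyl group sits beyond that carbonyl. C5 is a methylene end.

Now the bonds. N4-C5 forms. N6-C1 forms. C5-C1 drops to a single bond. N4-N9 drops to a single bond. The product holds a five-membered ring.

The step drawn here, read from left to right, is a 1,3-dipolar cycloaddition of an azide to an alkene.

The reacting atoms form a ring of five atoms at the transition state. That transition state is s-cis: the carbonyl oxygen stands on the same side of its bond to C1 as the double bond C5-C1.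

I set down the forecaster's reasoning before any number. The forecaster expected the ketone to lower the empty orbital of the alkene. It thought the cyanomethyl group would draw further electron density from the azide. The forecaster judged that the interaction would be only weakly polarized. It expected the carbonyl group to moderate the barrier. For the overall energy, the forecaster reasoned that two pi bonds would turn into two single bonds. It expected the linear azide to be lost and a ring with an azo unit to be built. The forecaster concluded that the step would be clearly exothermic.

Now I need an energy. Unless something else is named, barriers are counted from the separated molecules and given in electronic energy, in the gas phase, at ωB97M-V/def2-TZVP//B3LYP-D3(BJ)/def2-SVP.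

How high is the climb? The calculation gives a 13.6 kcal/mol barrier at ωB97M-V/def2-TZVP//B3LYP-D3(BJ)/def2-SVP in the gas phase, in electronic energy, above the separated molecules.

The blind forecast of 21.5 kcal/mol for the barrier in electronic energy above the separated molecules at ωB97M-V/def2-TZVP//B3LYP-D3(BJ)/def2-SVP in the gas phase came out 7.9 kcal/mol too high.

I keep the geometries and change the level. What happens to the number? The barrier in electronic energy above the separated molecules in the gas phase, always with the saddle point and the minima on both sides as optimised at B3LYP-D3(BJ)/def2-SVP, comes to 8.2 kcal/mol at B3LYP-D3(BJ)/def2-SVP, 13.9 kcal/mol at B3LYP/6-31G(d), 12.3 kcal/mol at M06-2X/6-311+G(d,p), 10.8 kcal/mol at M06-2X/6-31G(d) and 13.6 kcal/mol at ωB97M-V/def2-TZVP.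

I measure each against the geometry's own level, one at a time. From B3LYP-D3(BJ)/def2-SVP to B3LYP/6-31G(d)//B3LYP-D3(BJ)/def2-SVP the barrier, counted from the separated molecules, rises by 5.7 kcal/mol; both barriers are in electronic energy in the gas phase.

Next, from B3LYP-D3(BJ)/def2-SVP to M06-2X/6-31G(d)//B3LYP-D3(BJ)/def2-SVP the barrier, counted from the separated molecules, rises by 2.6 kcal/mol; both barriers are in electronic energy in the gas phase.

Then from B3LYP-D3(BJ)/def2-SVP to M06-2X/6-311+G(d,p)//B3LYP-D3(BJ)/def2-SVP the barrier, counted from the separated molecules, rises by 4.1 kcal/mol; both barriers are in electronic energy in the gas phase.

The medium comes last. I go back to the geometry's own level for this.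

Going from the gas phase to a conductor-like polarizable continuum model of acetonitrile at B3LYP-D3(BJ)/def2-SVP, in electronic energy, raises the barrier, counted from the separated molecules, by 2.1 kcal/mol.

With the other model of that solvent, going from the gas phase to the SMD (solvation model based on density) continuum model of acetonitrile at B3LYP-D3(BJ)/def2-SVP, in electronic energy, moves the barrier, counted from the separated molecules, by 0.7 kcal/mol: the two values count as about the same.

I move to the second solvent. Going from the gas phase to a conductor-like polarizable continuum model of toluene at B3LYP-D3(BJ)/def2-SVP, in electronic energy, raises the barrier, counted from the separated molecules, by 1.1 kcal/mol.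

With its other model, going from the gas phase to the SMD (solvation model based on density) continuum model of toluene at B3LYP-D3(BJ)/def2-SVP, in electronic energy, moves the barrier, counted from the separated molecules, by 0.2 kcal/mol: the two values count as about the same.

Where does the step lead? I commit to the end of the path.

The path closes with a reaction energy of -23.2 kcal/mol at ωB97M-V/def2-TZVP//B3LYP-D3(BJ)/def2-SVP in the gas phase, in electronic energy, between the minima at the two ends of the path.

The geometry's own method shows a reaction energy of -18.0 kcal/mol at B3LYP-D3(BJ)/def2-SVP in the gas phase, in electronic energy, between the minima at the two ends of the path.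

The full balance stands at a reaction energy of -33.1 kcal/mol at ωB97M-V/def2-TZVP//B3LYP-D3(BJ)/def2-SVP in the gas phase, in electronic energy, between the separate, relaxed molecules of the two sides.

The blind forecast of -23.0 kcal/mol for the reaction energy in electronic energy between the separate, relaxed molecules of the two sides at ωB97M-V/def2-TZVP//B3LYP-D3(BJ)/def2-SVP in the gas phase came out 10.1 kcal/mol too high.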